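`C/[C:8](N[CH:7](C)O)=[N:6]\[CH3:9]`

Let us start with the ring of six atoms in which the bonds change at the saddle point: H7, C7, C8, N6, C9, H9, and back to H7. We draw the reactant `C/[C:8](N[CH:7](C)O)=[N:6]\[CH3:9]` on the left of the board. C7 carries a hydroxyl group, a methyl group, the amine nitrogen and H7. C8 is the amidine carbon, joined to that same amine nitrogen, to a methyl group and by a double bond to N6. N6 carries the methyl group C9, and H9 is one of its hydrogens.

Now we walk round the ring. C7-H7 breaks and C9-H9 breaks. The two hydrogens meet, so H7-H9 forms and `[H][H]` leaves. C7-C8 forms. C7 and C8 are already bridged by the amine nitrogen, so a ring of three atoms closes in the product `[CH2:9]=[N:6][C:8]1(C)N[C:7]1(C)O`. C8-N6 drops to a single bond and C9-N6 rises to a double bond, which leaves a methylene imine hanging on C8.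

That is the step as the drawings tell it. Before any energy goes on the board we fix our convention: barriers are counted from the minimum at the reactant end of the path; unless something else is named they are given in electronic energy, in the gas phase, at B3LYP-D3(BJ)/def2-SVP. The saddle point and the minima on either side of it were optimised at B3LYP-D3(BJ)/def2-SVP, and every other level we quote is a single point on those structures.

Two carbon-hydrogen bonds are given up and a small ring is made. How high is the barrier for that? And how does the number differ when the level is changed?

On the barrier the calculation is plain: with the saddle point and the minima on both sides kept as optimised at B3LYP-D3(BJ)/def2-SVP, the barrier in electronic energy above the minimum at the reactant end of the path in the gas phase comes to 94.4 kcal/mol at B3LYP-D3(BJ)/def2-SVP, 98.2 kcal/mol at B3LYP/def2-SVP and 98.9 kcal/mol at M06-2X/def2-TZVP.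

The reaction energies get their own corner of the board. At the geometry's own level we write down a 48.3 kcal/mol reaction energy in electronic energy between the minima at the two ends of the path at B3LYP-D3(BJ)/def2-SVP in the gas phase. With the dispersion term left out there is a 48.8 kcal/mol reaction energy in electronic energy between the minima at the two ends of the path at B3LYP/def2-SVP//B3LYP-D3(BJ)/def2-SVP in the gas phase. The third level in our list yields a 45.9 kcal/mol reaction energy in electronic energy between the minima at the two ends of the path at M06-2X/def2-TZVP//B3LYP-D3(BJ)/def2-SVP in the gas phase.

Now we turn to the shifts of the barrier against the geometry's own level, in the same order. As for the dispersion term, at B3LYP-D3(BJ)/def2-SVP, in electronic energy, the D3(BJ) dispersion term lowers the barrier, counted from the minimum at the reactant end of the path, by 3.9 kcal/mol. As for the last level, going from B3LYP-D3(BJ)/def2-SVP to M06-2X/def2-TZVP//B3LYP-D3(BJ)/def2-SVP, in electronic energy in the gas phase, raises the barrier, counted from the minimum at the reactant end of the path, by 4.5 kcal/mol.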